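How does this step run from one end of its path to the other, and how high is its barrier: `CC(C)O[C:5]1=[CH:1][N:6](C)[C:7](=[O:8])[C:9]1=O>>CC(C)O[C:5](/[CH:1]=[N:6]/C)=[C:9]=O.[C-:7]#[O+:8]`?

Let us start with what sits where in the drawing. An isopropoxy group sits on C5, and its neighbour C1 carries one hydrogen. A methyl group sits on N6, which is bonded to both C1 and C7. C7 bears O8 as a carbonyl group, and its neighbour C9 bears a carbonyl oxygen of its own. The ring as drawn has five atoms. Two bonds break, N6-C7 and C7-C9. C7 departs with O8 as `[C-]#[O+]`. The remaining chain is `C/[N:6]=[CH:1]/[C:5](=[C:9]=O)OC(C)C`. In that chain N6-C1 rises to a double bond, C5-C1 drops to a single bond, and C9-C5 rises to a double bond.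

The step drawn here, read from left to right, is a loss of carbon monoxide from a pyrrole-2,3-dione to an imidoylketene.

From the structures alone, one would expect the ring to come apart in a definite sequence. The forecaster reasoned that a bond between two carbonyl carbons would be weaker than N6-C7, which it pictured as an amide bond strengthened by the nitrogen lone pair. It expected C7-C9 to stretch first and N6-C7 to let go afterward, giving a path in two stages. The forecaster judged that the transition state would be central. The forecaster also thought that this ring would need real heating to lose carbon monoxide, and it guessed a barrier to match.

Now let us walk the path. Unless the sentence names something else, read every energy as electronic energy at B3LYP-D3(BJ)/def2-SVP in the gas phase and every barrier as measured from the minimum at the reactant end of the path. The bond orders are of Wiberg's kind, in the IAO basis.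

At C7 the two ring bonds are the ones to watch. The point at 25% of the stretch of the path in which the bonds change has an electronic energy at B3LYP-D3(BJ)/def2-SVP in the gas phase of 31.5 kcal/mol above the minimum at the reactant end of the path, with 1.69 Å for N6-C7 (bond order 0.77), 1.82 Å for C7-C9 (0.69).

How many stages does the path have? The blind forecast that the path would run in two stages does not hold: the path has a single stage.

And the sequence of N6-C7 and C7-C9? The forecast that C7-C9 would change before N6-C7 along the path stays open: the calculation does not settle it.

Where does the transition state lie? The transition state is reached at 61% of the stretch of the path in which the bonds change. The blind forecast that the transition state would be central does not hold: the two breaking bonds have made 76% of their change in bond order at the transition state, on average: by that measure (under 40% early, over 60% late) it is late; where it lies on the way, in per cent of the stretch, is another measure.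

How high is the barrier? The calculation finds a 45.4 kcal/mol barrier at ωB97M-V/def2-TZVP//B3LYP-D3(BJ)/def2-SVP in the gas phase, in electronic energy, above the minimum at the reactant end of the path. Beside it stands a 48.1 kcal/mol barrier at B3LYP-D3(BJ)/def2-SVP in the gas phase, in electronic energy, above the minimum at the reactant end of the path. The blind forecast of 33.0 kcal/mol for the barrier in electronic energy above the minimum at the reactant end of the path at B3LYP-D3(BJ)/def2-SVP in the gas phase was 15.1 kcal/mol too low.

Beyond the transition state, the two bonds to check again are N6-C7 and C7-C9. The point at 99% of the stretch of the path in which the bonds change has an electronic energy at B3LYP-D3(BJ)/def2-SVP in the gas phase of 45.6 kcal/mol above the minimum at the reactant end of the path, with 2.58 Å for N6-C7 (bond order 0.10), 2.75 Å for C7-C9 (0.05).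

At 99% of that stretch the path is not yet at its end: the energy there lies 4.1 kcal/mol above the minimum at the product end of the path. The step has a reaction energy of 41.5 kcal/mol at B3LYP-D3(BJ)/def2-SVP in the gas phase, in electronic energy, between the minima at the two ends of the path. This step's reaction energy is better taken from ωB97M-V/def2-TZVP, which on the same geometries gives +32.5 kcal/mol.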